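What barrier does `CC(C)C[C:8]1=[CH:9][CH2:5][O:6][C:2](=O)[CH2:3]1` face on its way to `C=CC(=C)CC(C)C` and `O=C=O`, and what does the number depend on?

C3-C2 and C5-O6 have to break, and no two atoms that stand apart in the reactant become newly bonded. Everything else is a change of bond order: C3-C8 rises to a double bond, C9-C5 rises to a double bond and O6-C2 gains double-bond character, while C8-C9 drops to a single bond. The reactant is a six-membered ring of five carbons and one oxygen. The carbonyl oxygen on C2 stays on that carbon and ends up in the carbon dioxide, and the branched alkyl chain on C8 stays on C8 and ends up in the open-chain hydrocarbon. All six bond changes belong to the same step.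

Three questions are open. How high does the saddle point of this step lie above the reactant? What becomes of that height as the bare electronic energy gives way to the other kinds of energy? And what becomes of it when the same geometries are taken to other levels?

For the energies, what follows is electronic energy at ωB97M-V/def2-TZVP on geometries from B3LYP-D3(BJ)/def2-SVP in the gas phase wherever nothing else is named, with each barrier counted from the reactant at its lowest located minimum. The computed step has a 43.6 kcal/mol barrier in electronic energy above the reactant at its lowest located minimum at ωB97M-V/def2-TZVP//B3LYP-D3(BJ)/def2-SVP in the gas phase. The first term to bring in is the zero-point energy, and with it the step shows a 41.1 kcal/mol barrier in electronic energy with zero-point energy above the reactant at its lowest located minimum at ωB97M-V/def2-TZVP//B3LYP-D3(BJ)/def2-SVP in the gas phase. Enthalpy comes next, and the calculation places the step at a 41.2 kcal/mol barrier in enthalpy above the reactant at its lowest located minimum at ωB97M-V/def2-TZVP//B3LYP-D3(BJ)/def2-SVP in the gas phase.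

The free energy of activation is the difference in free energy between the saddle point and the reactant, the quantity that enters the rate constant of transition state theory. The harmonic treatment gives a 41.1 kcal/mol barrier in free energy (harmonic, 1 atm) above the reactant at its lowest located minimum at ωB97M-V/def2-TZVP//B3LYP-D3(BJ)/def2-SVP in the gas phase. Treating the low modes differently yields a 41.1 kcal/mol barrier in free energy (low modes after Grimme, 1 atm) above the reactant at its lowest located minimum at ωB97M-V/def2-TZVP//B3LYP-D3(BJ)/def2-SVP in the gas phase. The standard state comes last, and the harmonic treatment now gives a 41.1 kcal/mol barrier in free energy (harmonic, 1 M) above the reactant at its lowest located minimum at ωB97M-V/def2-TZVP//B3LYP-D3(BJ)/def2-SVP in the gas phase. The low-mode treatment on that standard state gives a 41.1 kcal/mol barrier in free energy (low modes after Grimme, 1 M) above the reactant at its lowest located minimum at ωB97M-V/def2-TZVP//B3LYP-D3(BJ)/def2-SVP in the gas phase. The same passage can be followed at the level of the geometries, where going from electronic energy to free energy (harmonic, 1 atm) at B3LYP-D3(BJ)/def2-SVP in the gas phase lowers the barrier, counted from the reactant at its lowest located minimum, by 2.5 kcal/mol.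

Now the kind of energy stays electronic and the geometries stay as they are, while functional and basis set vary. With the saddle point and the minima on both sides kept as optimised at B3LYP-D3(BJ)/def2-SVP, the barrier in electronic energy above the reactant at its lowest located minimum in the gas phase comes to 38.7 kcal/mol at B3LYP-D3(BJ)/def2-SVP, 35.2 kcal/mol at B3LYP-D3(BJ)/def2-TZVP, 45.3 kcal/mol at M06-2X/def2-TZVP and 43.6 kcal/mol at ωB97M-V/def2-TZVP. The level of the geometries serves as the reference for two comparisons. The first keeps the functional and changes the basis set: in electronic energy in the gas phase, the change from B3LYP-D3(BJ)/def2-SVP to B3LYP-D3(BJ)/def2-TZVP//B3LYP-D3(BJ)/def2-SVP lowers the barrier, counted from the reactant at its lowest located minimum, by 3.5 kcal/mol. The second changes the functional as well: in electronic energy in the gas phase, the change from B3LYP-D3(BJ)/def2-SVP to M06-2X/def2-TZVP//B3LYP-D3(BJ)/def2-SVP raises the barrier, counted from the reactant at its lowest located minimum, by 6.6 kcal/mol.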